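`C=CC[N:1]=[N+:4]=[N-:5].COCC[C:9]#[CH:2]>>C=CC[n:1]1[n:4][n:5][c:9](CCOC)[cH:2]1`

`C=CC[N:1]=[N+:4]=[N-:5].FC(F)(F)OC[C:9]#[CH:2]>>C=CC[n:1]1[n:4][n:5][c:9](COC(F)(F)F)[cH:2]1`

Read from left to right, both reactions drawn here are of one class: each is a 1,3-dipolar cycloaddition of an azide to an alkyne.

The methoxymethyl member and the trifluoromethoxy member start from the same molecule, allyl azide: a three-carbon chain with a carbon-carbon double bond at one end and the azide chain N1, N4, N5 on the methylene carbon at the other. That allyl double bond stays as drawn. The partner in each is a terminal alkyne with the triple bond C2-C9, where C2 carries a hydrogen and C9 carries a methylene carbon. In both, two bonds form, N1-C2 and N5-C9, and no bond breaks. C2-C9 and N4-N5 stay in place as bonds of the new ring. The one group that is changed sits on the methylene carbon attached to C9. In the methoxymethyl member it is a methoxymethyl group, and in the trifluoromethoxy member it is a trifluoromethoxy group, whose oxygen is bound to that methylene carbon and to a carbon with three fluorines. C9 gains a bond, the methylene carbon is next to it, and the changed group is one atom beyond that. Each product is a triazole, a five-membered ring of N1, N4, N5, C9 and C2, with the allyl group on N1, a hydrogen on C2 and the member's side chain on C9.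

No structure is optimised anew for either level: the geometries are those of B3LYP-D3(BJ)/def2-SVP; all barriers here are electronic energies in the gas phase; no lower barrier is named where the two lie within 1.0 kcal/mol; for either member a barrier is the height above the separated molecules.

At B3LYP/def2-SVP the barrier is 21.5 kcal/mol for the methoxymethyl member and 17.0 kcal/mol for the trifluoromethoxy member: the trifluoromethoxy member has the lower barrier, by 4.5 kcal/mol.

The methoxymethyl member's barrier stands at 14.5 kcal/mol and the trifluoromethoxy member's at 10.8 kcal/mol at B3LYP-D3(BJ)/def2-SVP, a gap of 3.7 kcal/mol with the trifluoromethoxy member as the lower.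

The barriers move by -7.0 kcal/mol for the methoxymethyl member and by -6.2 kcal/mol for the trifluoromethoxy member between B3LYP/def2-SVP and B3LYP-D3(BJ)/def2-SVP: the gap (the trifluoromethoxy member's barrier less the methoxymethyl member's) goes from -4.5 kcal/mol to -3.7 kcal/mol and so moves by 0.8 kcal/mol.

With 510 pairs of 385 reactions of this class counted, a gap moves by 0.6 kcal/mol in the median where a barrier moves by 6.4 kcal/mol (sizes alone), and by 1.4 kcal/mol or less in eight pairs of ten; counted over the 263 pairs whose gap is called at B3LYP/def2-SVP: the same order at B3LYP-D3(BJ)/def2-SVP in 197, the other order in 7, too close to call in 59; this pair is among those counted.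

For a further pair of this class, the gap at B3LYP-D3(BJ)/def2-SVP is estimated as the gap at B3LYP/def2-SVP, plus or minus 1.4 kcal/mol in eight cases of ten; against a gap's 0.6 kcal/mol, a barrier's own median move is 6.4 kcal/mol: twice as much or more; how true either level is lies outside these numbers.

For this pair the gap's move is 0.8 kcal/mol: within the 1.4 kcal/mol that covers eight cases of ten; and the order stands: the lower barrier is the trifluoromethoxy member's at B3LYP/def2-SVP and at B3LYP-D3(BJ)/def2-SVP.

How often such an estimate holds was counted on some computed cases of the class; for further cases it may hold less often.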